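`C1CO[B:3]([CH2:4][C:5]#[CH:1])O1.FC(F)C[CH:9]=[O:6]`

The ring to follow at the transition state has six atoms, C1, C5, C4, B3, O6 and C9, and it belongs to this reaction: `C1CO[B:3]([CH2:4][C:5]#[CH:1])O1.FC(F)C[CH:9]=[O:6]>>FC(F)C[C@H:9]([CH:1]=[C:5]=[CH2:4])[O:6][B:3]1OCCO1`.

The step drawn here, read from left to right, is a propargylboration of an aldehyde, in which the far end of the triple bond takes the carbonyl carbon over a ring of six. Partner A is `[CH:1]#[C:5][CH2:4][B:3]1OCCO1`, which bears C1, B3, C4 and C5, and partner B is `[O:6]=[CH:9]CC(F)F`, which bears O6 and C9.

Now read the drawing around the ring. C1 is the end of the triple bond that carries one hydrogen, and C4 is the methylene end that holds boron. B3 also sits in a five-membered ring with two oxygens. C9 is the carbonyl carbon, with one hydrogen and a chain that ends in a difluoromethyl group. Two bonds form, C1-C9 and B3-O6, and C4-B3 breaks. Around them, C5-C4 rises to a double bond, O6-C9 drops to a single bond, and C1-C5 goes from triple to double. What stays open? How far has each bond come at the top of the path? Which partner hands over electrons? What does it cost to bend each partner into shape, and how high is the barrier?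

Take the geometry at the top. The optimised structure has C1-C9 at 2.24 Å and B3-O6 at 1.55 Å and C4-B3 at 1.74 Å at the transition state. Partner A begins with C4-B3 measuring 1.58 Å at the reactant end of the path. The two new bonds end up as C1-C9 measuring 1.52 Å at the product end of the path and B3-O6 measuring 1.35 Å.

How far has each bond travelled? The bond orders are of Wiberg's kind, in the IAO basis and the charges are IAO charges, at B3LYP-D3(BJ)/def2-SVP. C1-C9 has made 28% of its change in bond order at the transition state, B3-O6 has made 61% of its change in bond order, and C4-B3 has made 29% of its change in bond order. The neighbouring bonds show C1-C5 with a bond order of 2.50, C5-C4 with a bond order of 1.24 and O6-C9 with a bond order of 1.43. As for the sequence, along the path C4-B3 lags behind B3-O6. Along the path the bonds change in one stage. The three forming and breaking bonds have made 39% of their change in bond order on average at the transition state, and the transition state is early. The motion across the top has a single imaginary frequency of 275i cm-1. Within that motion, of the stretching of the three forming and breaking bonds in the imaginary mode, C1-C9 makes up 84%.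

Which way do the electrons go? The orbitals of the separate partners come first: the gap from the HOMO of partner B to the LUMO of partner A at B3LYP-D3(BJ)/def2-SVP, 8.5 eV, is larger than the gap from the HOMO of partner A to the LUMO of partner B at B3LYP-D3(BJ)/def2-SVP, 5.6 eV. In the calculation, partner B has given up 0.12 e of charge at the transition state, and partner A has taken up 0.12 e of charge at the transition state. The carbonyl oxygen shows O6 with a charge of -0.38 e at the reactant end of the path and O6 with a charge of -0.31 e at the transition state.

Now for the energies. Unless something else is named, an energy here is an electronic energy at ωB97M-V/def2-TZVP on geometries from B3LYP-D3(BJ)/def2-SVP in the gas phase and a barrier is counted from the separated molecules. What does the bending cost? Here, the electronic distortion energy of partner A at B3LYP-D3(BJ)/def2-SVP in the gas phase, 39.2 kcal/mol, is larger than that of partner B, 10.7 kcal/mol. Set against that bill stands an electronic interaction energy of -49.2 kcal/mol between the two distorted partners at the transition state at B3LYP-D3(BJ)/def2-SVP in the gas phase.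

How high is the climb from the two starting molecules? The calculation puts it at a barrier of 6.6 kcal/mol in electronic energy above the separated molecules at ωB97M-V/def2-TZVP//B3LYP-D3(BJ)/def2-SVP in the gas phase. Where does the step end? It closes with a -44.8 kcal/mol reaction energy in electronic energy between the separate, relaxed molecules of the two sides at ωB97M-V/def2-TZVP//B3LYP-D3(BJ)/def2-SVP in the gas phase.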